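`C[C:7]1=[C:2](F)[CH2:3][S:4](=O)(=O)[CH2:5]1>>C[C:7]([C:2](F)=[CH2:3])=[CH2:5].O=[S:4]=O`

`CC(C)C[C:2]1=[C:7](C)[CH2:5][S:4](=O)(=O)[CH2:3]1>>CC(C)C[C:2]([C:7](C)=[CH2:5])=[CH2:3].O=[S:4]=O`

As drawn, from left to right, either reaction is a cheletropic loss of sulfur dioxide from a 3-sulfolene to a diene.

The single change between the two structures is the group on C2: the fluoro member carries a fluorine atom there, the isobutyl member an isobutyl group. Each reactant is a five-membered ring with one sulfur atom, and that sulfur bears two oxygen atoms. Read around the ring, the atoms run C7, C2, C3, S4, C5 and back to C7. In both members C7 bears a methyl group, and C2 and C7 are joined by the ring's double bond. C3 and C5 are methylene carbons, each bonded to S4. As drawn, C3-S4 and C5-S4 break, and no bond forms between atoms that were apart. Within the carbon chain, C3-C2 rises to a double bond, C7-C5 rises to a double bond, and C2-C7 drops to a single bond. The varied group stands on C2, which has no bond to S4 and sits next to C3, an atom that loses its bond to S4. The products are sulfur dioxide and an open-chain diene with C3 and C5 as its methylene ends.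

Each structure is the one optimised at B3LYP-D3(BJ)/def2-SVP, whatever the level of its energy; the barriers are given in electronic energy, in the gas phase; the two barriers have the same kind of zero: the reactant at its lowest located minimum; two barriers that lie 1.0 kcal/mol or less apart count as too close to call.

The fluoro member's barrier stands at 32.0 kcal/mol and the isobutyl member's at 33.7 kcal/mol at M06-2X/def2-TZVP, a gap of 1.7 kcal/mol with the fluoro member as the lower.

The barriers at ωB97M-V/def2-TZVP are 33.9 kcal/mol for the fluoro member and 35.7 kcal/mol for the isobutyl member; between the two lies a gap of 1.8 kcal/mol, the fluoro member being the lower.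

The barriers move by +1.9 kcal/mol for the fluoro member and by +2.0 kcal/mol for the isobutyl member between M06-2X/def2-TZVP and ωB97M-V/def2-TZVP; taken as the isobutyl member's barrier less the fluoro member's, the gap is +1.7 kcal/mol at M06-2X/def2-TZVP and +1.8 kcal/mol at ωB97M-V/def2-TZVP, a move of 0.1 kcal/mol.

Across 397 counted pairs of 293 reactions in this class, by size, the median move is 2.1 kcal/mol for a barrier and 0.2 kcal/mol for a gap, and eight gaps of ten move by 0.4 kcal/mol or less; of the 240 pairs whose gap is called at M06-2X/def2-TZVP, the order at ωB97M-V/def2-TZVP is the same in 227, the reverse in none and too close to call in 13; this pair is one of those counted.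

For a further pair of this class, the gap at M06-2X/def2-TZVP stands for the gap at ωB97M-V/def2-TZVP, give or take 0.4 kcal/mol in eight cases of ten; against a gap's 0.2 kcal/mol, a barrier's own median move is 2.1 kcal/mol: twice as much or more; none of these numbers says how accurate either level is.

With 0.1 kcal/mol, the move of this pair's gap lies within the allowance of 0.4 kcal/mol; the fluoro member has the lower barrier at M06-2X/def2-TZVP and at ωB97M-V/def2-TZVP alike: the order holds.

How often such an estimate holds was counted on some computed cases of the class; for further cases it may hold less often.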